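What does it take to carry out this step, and in what order do its bonds change: `Br[C:1]1=[CH:3]CCC[C@@H:7]1[N:4]=[N+:6]=[N-:5]>>Br[C:1]1=[CH:7]CCC[C@H:3]1[N:5]=[N+:6]=[N-:4]`? The step drawn here, read from left to right, is a [3,3]-sigmatropic shift of an allylic azide (Winstein rearrangement). The two sides of this step are mirror images of one molecule, which a drawing without stereo marks does not show: the step is degenerate.

Begin with the left side of the drawing. The ring holds six carbon atoms. C7 bears a hydrogen and the azide chain, attached through N4. The chain runs on to N6, the central nitrogen with its formal positive charge, and ends in N5, with its formal negative charge. C1 bears the bromine and is double-bonded to C3, which bears a hydrogen. On the right side the chain stands on C3 through N5. So N5-C3 forms and N4-C7 breaks, while C7-C1 rises to a double bond and C1-C3 drops to a single bond. The bromine stays on C1, and neither bond that forms or breaks touches that atom. Three things now have to be known: what the two bonds look like at the transition state, how far each has come, and what the passage costs.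

Take the ends of the path as a yardstick. The bond that has to break begins with an N4-C7 distance of 1.49 Å at the reactant end of the path, and the bond that has to form ends with an N5-C3 distance of 1.49 Å at the product end of the path. What separates these atoms at the top of the path? The optimised structure has N5-C3 at 2.15 Å and N4-C7 at 2.15 Å at the transition state.

Is a pair of distances enough? Bond orders are the second test. Bond orders are Wiberg bond orders in the IAO basis and charges are IAO charges, at B3LYP-D3(BJ)/def2-SVP. The calculation finds N5-C3 with a bond order of 0.33 at the transition state and N4-C7 with a bond order of 0.33. How far has each bond travelled from its starting value? N5-C3 has covered 35% of the way to its product bond order, and N4-C7 has covered 65% of the way to its product bond order. What does that say of the whole path? Along the path N5-C3 lags behind N4-C7. Is there a pause anywhere along it? Along the path the bonds change in one stage. And where does the transition state stand between the two ends? On average the two forming and breaking bonds stand at 50% of their change in bond order at the transition state, and this is a central transition state.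

What of the atoms around these two bonds? The carbon frame shows C7-C1 with a bond order of 1.42 at the transition state and C1-C3 with a bond order of 1.42. In the azide chain, whose two nitrogen-nitrogen bonds are drawn double on both sides, the structure holds N5-N6 with a bond order of 1.90 and N6-N4 with a bond order of 1.90. Does N5 take up charge on its way to C3? Its charge runs from a charge of -0.19 e on N5 at the reactant end of the path to a charge of -0.31 e on N5 at the transition state.

Only now comes the cost. Energies are given in electronic energy at PBE0-D3(BJ)/def2-TZVP//B3LYP-D3(BJ)/def2-SVP in the gas phase, unless something else is named, and a barrier is counted from the reactant at its lowest located minimum. The calculation gives a barrier of 26.4 kcal/mol in electronic energy above the reactant at its lowest located minimum at PBE0-D3(BJ)/def2-TZVP//B3LYP-D3(BJ)/def2-SVP in the gas phase. Where does the step end? It closes with a reaction energy in electronic energy between the separate, relaxed molecules of the two sides at PBE0-D3(BJ)/def2-TZVP//B3LYP-D3(BJ)/def2-SVP in the gas phase that comes to 0.0 kcal/mol.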